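Notes to self on this cycloaddition, starting from the drawing: `[CH2:8]=[NH+:6][CH2-:4].COC[CH:5]=[CH2:9]>>COC[C@@H:5]1[CH2:4][NH:6][CH2:8][CH2:9]1`. The dipole is `[CH2:8]=[NH+:6][CH2-:4]`. N6 sits in the middle, with one hydrogen and the formal plus charge, and its neighbours are two methylene carbons, C8 and C4. The formal minus charge is drawn on C4, and C8 is tied to N6 by the double bond. Neither end carries anything besides its two hydrogens. The alkene is `COC[CH:5]=[CH2:9]`. C9 is a bare methylene end. C5 has one hydrogen and the methoxymethyl group, whose oxygen stands one carbon away from C5. Of the four atoms that get new bonds, C5 is the one with a substituent.

Two bonds form: C8-C9 and C4-C5. C9-C5 drops to a single bond, and so does C8-N6. The product ring reads N6, C4, C5, C9, C8, which makes five atoms, and the methoxymethyl group stays on C5, between C4 and C9 in the ring. N6 ends up as a neutral ring nitrogen that keeps its hydrogen, and the two formal charges are gone. C5 is now a stereocentre. Path 2 ends in `COC[C@H:5]1[CH2:9][CH2:8][NH:6][CH2:4]1` and path 1 ends in `COC[C@@H:5]1[CH2:9][CH2:8][NH:6][CH2:4]1`, two drawings that differ only in the configuration at C5. These are mirror images, and the hand drawn is arbitrary, since each path gives both. Both paths make the same pair of bonds, and they go by different names. Path 2 goes exo and path 1 goes endo, with the methoxymethyl group as the reference group for both names.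

The forecaster reasoned that the methoxymethyl group would bring no pi system to the dipole. It thought that the group would merely get in the way of the dipole on the endo path, and that it would project into open space on the exo path. The forecaster expected that path 2 would have the lower barrier.

Unless something else is named, barriers are counted from the separated molecules and given in electronic energy, in the gas phase, at ωB97M-V/def2-TZVP//B3LYP-D3(BJ)/def2-SVP. The blind forecast that path 2 would have the lower barrier does not hold: the barrier in electronic energy above the separated molecules at ωB97M-V/def2-TZVP//B3LYP-D3(BJ)/def2-SVP in the gas phase on path 1, 0.0 kcal/mol, and that on path 2, -0.3 kcal/mol, are about the same.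

Now the transition states, one at a time. In each, the reacting atoms form a ring of five atoms, and what I want to know is how long the two new contacts are and how far they have come. A note on the measure of progress: the bond orders are of Wiberg's kind, in the IAO basis, at B3LYP-D3(BJ)/def2-SVP.

Take path 2, the exo one: C8-C9 at the transition state of path 2, 2.51 Å, and C4-C5, 2.52 Å, are about the same. Turning to progress on this path, at the transition state of path 2, C8-C9 and C4-C5 are about equally far along.

Path 1, the endo one, has its own pair of distances: C8-C9 at the transition state of path 1, 2.52 Å, and C4-C5, 2.50 Å, are about the same. Here too the question is progress, and C8-C9 and C4-C5 are about equally far along at the transition state of path 1.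

Where do these saddle points stand between the two sides of the reaction? The transition state is early in both paths.

Back to the heights of the two saddle points. The barrier in electronic energy above the separated molecules at ωB97M-V/def2-TZVP//B3LYP-D3(BJ)/def2-SVP in the gas phase of path 2 and that of path 1 lie 0.3 kcal/mol apart, which counts as about the same. Path 2 and path 1 lie too close to name a winner.

What separates the two structures at the top? Going through the forming bonds, the two paths are about the same in the C8-C9 distance, the C4-C5 distance, the mean share of their change in bond order that the two forming bonds have made and the synchronicity, all at the transition state.

Then the products, the two drawings that differ at C5: the reaction energy in electronic energy between the separate, relaxed molecules of the two sides at ωB97M-V/def2-TZVP//B3LYP-D3(BJ)/def2-SVP in the gas phase on path 1, -73.9 kcal/mol, and that on path 2, -73.9 kcal/mol, are about the same.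

Finally, the same two saddle points once again: the barrier in electronic energy above the separated molecules at B3LYP-D3(BJ)/def2-SVP in the gas phase on path 1, -2.6 kcal/mol, and that on path 2, -2.6 kcal/mol, are about the same.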